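A forecaster working blind had the drawn structures, the list of changing bonds, the level and the medium, and no number from the calculation. The step is `O=C(C[CH3:5])[CH:9]=[O:3]>>O=C1C[CH2:5][CH:9]1[OH:3]`. In the drawing, C5 is the methyl carbon of the ethyl end and carries H5, C9 is the aldehyde carbon and O3 is the aldehyde oxygen. C5-C9 forms, O3-H5 forms, C5-H5 breaks and C9-O3 drops to a single bond. The new ring holds four carbon atoms, and the aldehyde end becomes an alcohol.

The forecaster reasoned that the step would trade a strong carbon-oxygen double bond for a carbon-carbon single bond and an oxygen-hydrogen bond. Closing a four-membered ring should add a further cost, so the product should lie above the reactant. The hydrogen would leave an unactivated alkyl carbon, and nothing would assist that cleavage. The forecaster reasoned that this transfer and the ring closure in one event should demand a barrier on the scale of a pericyclic hydrogen shift through an unfavourable geometry. A step of this kind should have a transition state that resembles the product, which would make it late. At that point C5-H5 should be stretched and O3-H5 should be short and close to a normal hydroxyl distance, with H5 expected nearer to O3 than to C5.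

For the energies, unless something else is named, an energy here is an electronic energy at ωB97M-V/def2-TZVP on geometries from B3LYP-D3(BJ)/def2-SVP in the gas phase, and a barrier is counted from the minimum at the reactant end of the path. The calculation gives a reaction energy of 8.8 kcal/mol in electronic energy between the minima at the two ends of the path at ωB97M-V/def2-TZVP//B3LYP-D3(BJ)/def2-SVP in the gas phase. For the climb itself it has a barrier in electronic energy above the minimum at the reactant end of the path at ωB97M-V/def2-TZVP//B3LYP-D3(BJ)/def2-SVP in the gas phase that comes to 90.3 kcal/mol. The blind forecast of 72.0 kcal/mol for the barrier in electronic energy above the minimum at the reactant end of the path at ωB97M-V/def2-TZVP//B3LYP-D3(BJ)/def2-SVP in the gas phase lies 18.3 kcal/mol under the calculated value.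

The motion across this barrier is described by a single imaginary frequency of 2098i cm-1. Of the stretching of the three forming and breaking bonds in the imaginary mode, C5-H5 makes up 57%; of the stretching of the three forming and breaking bonds in the imaginary mode, O3-H5 makes up 43%. The bond to be broken starts from C5-H5 measuring 1.10 Å at the reactant end of the path and stretches to C5-H5 measuring 1.50 Å at the transition state. The forecast of 1.45 Å for C5-H5 is 0.05 Å shorter than the calculated value and counts as a hit. For the bond to oxygen, the pair of lengths is O3-H5 measuring 0.97 Å at the product end of the path and O3-H5 measuring 1.33 Å at the transition state. The forecast of 1.20 Å for O3-H5 is 0.13 Å shorter than the calculated value. The carbon-carbon contact has C5-C9 measuring 1.96 Å, and the finished ring has C5-C9 measuring 1.57 Å at the product end of the path.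

The electronic picture comes next, and the bond orders are of Wiberg's kind, in the IAO basis and the charges are IAO charges, at B3LYP-D3(BJ)/def2-SVP. The migrating atom goes from H5 with a charge of 0.14 e at the reactant end of the path to H5 with a charge of 0.39 e at the transition state. The oxygen that receives it goes from O3 with a charge of -0.34 e at the reactant end of the path to O3 with a charge of -0.58 e at the transition state. The two bonds to hydrogen show a bond order of 0.25 for O3-H5 and a bond order of 0.22 for C5-H5. The two bonds between heavy atoms show a bond order of 0.45 for C5-C9 and a bond order of 1.18 for C9-O3.

How far each bond has come can be stated bond by bond. C5-H5 has made 77% of its change in bond order; C5-C9 has made 48% of its change in bond order. O3-H5 has made 29% of its change in bond order. Along the path the bonds change in one stage, with a synchronicity of 0.75 at the transition state. On average the three forming and breaking bonds stand at 51% of their change in bond order at the transition state. The blind forecast that the transition state would be late does not hold: the transition state is central.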